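`C[n:3]1[n:4][n:6][c:7](-c2ccc(C3CCC3)o2)[n:1]1>>C[N-:3][N+:1]#[C:7]c1ccc(C2CCC2)o1.[N:4]#[N:6]` asks for two bonds to be broken, C7-N6 and N3-N4, and for none to be made: those two cuts open the ring and lift N4 and N6 out of it as a molecule of dinitrogen. The starting material is a tetrazole, a ring of five atoms, four of them nitrogen and one of them carbon. Walking round it from the methylated nitrogen, N3 is joined to N4, N4 to N6, N6 to C7, C7 to N1, and N1 back to N3. The methyl group on N3 is the one group on a ring nitrogen; N1, N4 and N6 carry nothing. C7, the lone ring carbon, carries a furan ring, attached through a furan carbon that stands next to the furan oxygen. The furan's other carbon next to that oxygen carries a cyclobutyl group, a ring of four carbons, and this places the furan as a link between the tetrazole and the cyclobutyl group. The organic product is a nitrile imine: C7 now has a triple bond to N1, N1 bears a positive formal charge, and N3 bears a negative one. N4 and N6 leave with a triple bond between them. A card (the numbers of one class's reactions, counted together) of this reaction's class rests on 48 reactions that we have computed ourselves; each is, as drawn, a loss of dinitrogen from a 2-substituted tetrazole to a nitrile imine; all of them start from a 2-methyltetrazole whose position 5 bears a furan-2-yl ring with a group at its own position 5. All energies here are electronic, at ωB97M-V/def2-TZVP//B3LYP-D3(BJ)/def2-SVP in the gas phase, and a barrier is measured from the minimum at the reactant end of the path. Eight of ten barriers of the card lie between 50.6 kcal/mol and 52.1 kcal/mol; the median is 51.4 kcal/mol. As an estimate for a member left out, the median of the others has a mean absolute error of 0.5 kcal/mol; for 100% of the members it lies within two kcal/mol. For this reaction, left out of the count, the card says 51.4 kcal/mol. This reaction's calculated barrier is 50.8 kcal/mol. Against the card's middle eight tenths this barrier lies inside the span. Estimate and calculation lie 0.6 kcal/mol apart, the estimate too high; on the mean the card errs by 0.5 kcal/mol, so this miss is about as large. At the saddle point, eight of ten of the card's reactions show C7-N6 at 1.80 Å to 1.81 Å; estimate 1.81 Å, calculation 1.81 Å; eight of ten of the card's reactions show N3-N4 at 2.07 Å to 2.13 Å; estimate 2.10 Å, calculation 2.09 Å.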